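Which bonds have to be made and which broken, by their atom labels, in `C[N:7]=[N+:4]=[N-:1].FC(F)(F)[C:3]#[N:8]>>C[n:7]1[n:4][n:1][n:8][c:3]1C(F)(F)F`?

The step drawn here, read from left to right, is a 1,3-dipolar cycloaddition of an organic azide to a cyano group.

Two bonds form, N7-C3 and N1-N8, each between atoms of the two separate molecules on the left. No bond is lost outright. C3-N8 is a triple bond on the left and a ring bond on the right, and its two atoms stay joined. N4-N1 is the link to the terminal nitrogen of the azide chain on the left and a ring bond on the right, and N7-N4 goes from a double bond to a ring bond.

What are the two molecules on the left? Methyl azide, `C[N:7]=[N+:4]=[N-:1]`, is an open chain of three nitrogens, N7, N4 and N1, with a formal positive charge on N4 and a formal negative charge on N1. Trifluoroacetonitrile, `[N:8]#[C:3]C(F)(F)F`, is a cyano group, C3 and N8, attached to a trifluoromethyl group.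

What is the molecule on the right? The product `Cn1nnnc1C(F)(F)F` is a tetrazole, a five-membered ring of four nitrogens and one carbon, drawn with no formal charges.

How are its atoms linked? The ring runs N7, N4, N1, N8, C3, and C3 closes back on N7.

What sits at the reacting atoms? N7 bears the methyl group and C3 bears the trifluoromethyl group. N1 and N8 carry no substituent.

A reaction energy is the difference between the separate, relaxed molecules of the two sides; all energies are electronic energies in the gas phase; the geometries come from B3LYP-D3(BJ)/def2-SVP and stay the same at both levels. From M06-2X/def2-TZVP to ωB97M-V/def2-TZVP this step's reaction energy goes from -38.8 kcal/mol to -41.2 kcal/mol; that is a shift of -2.4 kcal/mol. Over 31 counted steps of this class, shifts run from -4.2 kcal/mol to -2.4 kcal/mol in eight cases of ten, with a median of -3.2 kcal/mol; this step is among those counted and lies at the upper end of that span. For a further step in this class, take 3.2 kcal/mol off the value at M06-2X/def2-TZVP, and the result estimates that step's reaction energy at ωB97M-V/def2-TZVP; 1.0 kcal/mol is the margin, that span's farthest reach from its median; the margin is on the shift between the two levels alone, not on how accurate either level is. Applied to this step, the rule turns -38.8 kcal/mol into -42.0 kcal/mol (less 3.2 kcal/mol), where ωB97M-V/def2-TZVP gives -41.2 kcal/mol, a gap of 0.8 kcal/mol, inside the margin; taken over unchanged, the value at M06-2X/def2-TZVP would lie 2.4 kcal/mol from the one at ωB97M-V/def2-TZVP.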